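In `N[O:1][CH3:2].C/[CH:3]=[CH:9]\O>>C[C@@H:3]([O:1]N)[C@H:9](O)[CH3:2]`, an amino group sits on O1, the neighbour of the methyl carbon C2, and the carbon-carbon double bond carries a methyl group on C3 and a hydroxyl group on C9. The steps classed with this one are steps that start from two molecules, taken from a public data set and computed anew; they share one pattern of bonds with it: a carbon-carbon bond forms, a carbon-oxygen bond forms, a carbon-oxygen bond breaks and a carbon-carbon double bond becomes a single bond. The sorting looks at the changing bonds and at which of them share an atom, at nothing beyond in the molecules; the members hold up to 10 non-hydrogen atoms. One reactant is methoxyamine, in which O1 links the amino nitrogen to C2. The other is a three-carbon enol, drawn with its methyl and hydroxyl groups cis across the double bond and with one hydrogen on each of C3 and C9. C2 carries three hydrogens and no other group beside O1. C2-O1 breaks, so the methyl carbon leaves O1. C2-C9 forms, which places that methyl carbon on the hydroxyl-bearing end of the enol. O1-C3 forms, which places the oxygen of methoxyamine on the methyl-bearing end. C9-C3 drops to a single bond. At the saddle point, C2, O1, C3 and C9 stand in a ring of four atoms. New in the product `[CH3:2][C@@H:9](O)[C@@H:3](C)[O:1]N` is a chain of four carbons, with an aminooxy group on C3 and a hydroxyl group on C9, both carbons stereocentres as drawn. Gas phase, electronic energies, barriers from the separated molecules; the geometries come from B3LYP-D3(BJ)/def2-SVP. 75.6 kcal/mol at B3LYP/def2-SVP, 69.9 kcal/mol at B3LYP-D3(BJ)/def2-SVP: this step's barrier moves by -5.7 kcal/mol between the two. The class's own record, 179 steps computed alike: a median move of -6.4 kcal/mol, eight of ten from -8.1 kcal/mol to -5.2 kcal/mol: this step lies inside that span. The barrier at B3LYP-D3(BJ)/def2-SVP of a next step computed alike is estimated by its barrier at B3LYP/def2-SVP with the class's median added, give or take 1.7 kcal/mol: the sum lay that near in eight of ten or more of the steps counted. Left as it stands, this step's 75.6 kcal/mol at B3LYP/def2-SVP lies 5.7 kcal/mol from its barrier at B3LYP-D3(BJ)/def2-SVP; the class's median added gives a sum of 69.2 kcal/mol, 0.7 kcal/mol away: within the allowance. This step is one of the 179 steps counted.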